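The question: which bonds change in this step, between which atoms, and what barrier belongs to it? In `C[C@H:3]1[CH:5]=[C:9](c2ccc(Br)cc2)[CH2:6][C:1]1=[O:4]>>C/[CH:3]=[CH:5]\[C:9](c1ccc(Br)cc1)=[CH2:6].[C-:1]#[O+:4]`, C1 is the carbonyl carbon, double-bonded to O4 and flanked by C3 and C6; C3 bears a methyl group and one hydrogen and is a stereocentre as drawn, C6 is a methylene carbon, and C5 bears one hydrogen and is double-bonded to C9, which carries a phenyl ring with bromine para to the point of attachment. The step drawn here, read from left to right, is a cheletropic loss of carbon monoxide from a cyclic ketone to a diene.

The reactant is a five-membered ring of C1, C3, C5, C9 and C6, with one carbon-carbon double bond in it and the ketone group on C1. C1 is tied into this ring by two single bonds, C3-C1 and C6-C1. Both of them break, so C1 departs with O4 as one small molecule and the ring is gone. C1-O4 rises to the triple bond of carbon monoxide, drawn with a formal negative charge on C1 and a formal positive charge on O4. The carbon skeleton that stays behind reorganises its bonds in the same step: C3-C5 rises to a double bond, C9-C6 rises to a double bond, and C5-C9 drops to a single bond. The new diene is open-chain. C3 is no longer a stereocentre; it is now a doubly bonded carbon bearing the methyl group and one hydrogen, with the methyl group and C9 drawn cis across C3-C5. C6 is now a terminal methylene end, and C9 still carries the bromophenyl ring.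

Electronic energies in the gas phase, barriers from the reactant at its lowest located minimum; both levels on geometries from B3LYP-D3(BJ)/def2-SVP. -1.5 kcal/mol: by so much this step's barrier moves from B3LYP/def2-SVP, 59.5 kcal/mol, to B3LYP-D3(BJ)/def2-SVP, 58.0 kcal/mol. Of its class 378 steps are computed alike: for them that move has a median of -1.1 kcal/mol, and eight of ten lie between -1.8 kcal/mol and -0.6 kcal/mol: this step lies inside that span. Add the class's median to a barrier at B3LYP/def2-SVP: in eight of ten or more of these steps the sum lay within 0.7 kcal/mol of the barrier at B3LYP-D3(BJ)/def2-SVP; on a next step of the class allow for as much. On this step itself 59.5 kcal/mol with the median added gives 58.4 kcal/mol, 0.4 kcal/mol from the 58.0 kcal/mol at B3LYP-D3(BJ)/def2-SVP: within that allowance.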